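`[CuH:3]<-1(<-[P](C)(C)C)(<-[P](C)(C)C)<-[CH2:1]=[CH:4]1C[C@H](c1cocc1)Nc1ccc(Cl)cc1`

A: On both sides of the step the chiral carbon keeps its aromatic oxygen ring and its amine nitrogen, and that nitrogen keeps its chlorophenyl group. The chain holding all of this stays attached at C4.

B: Then let us see the whole step.

A: Here it is: `[CuH:3]<-1(<-[P](C)(C)C)(<-[P](C)(C)C)<-[CH2:1]=[CH:4]1C[C@H](c1cocc1)Nc1ccc(Cl)cc1>>[Cu:3]([CH2:1][CH2:4]C[C@H](c1cocc1)Nc1ccc(cc1)Cl)(<-[P](C)(C)C)<-[P](C)(C)C`.

B: What sits on the metal?

A: The ligands of Cu3 at the start include two trimethylphosphine ligands. H3 is bonded to Cu3 as well, and the alkene C1-C4 is held side-on. C1 is the terminal carbon of that alkene, with hydrogens only, and C4 carries the chain.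

B: Which atoms move?

A: By the drawing, C4-H3 forms, and Cu3-H3 and Cu3-C4 break. Cu3 keeps C1, and in the end structure C1 is a methylene group on copper, while C4 carries the former H3 and the chain.

B: What kind of step is that, then?

A: The drawing shows an insertion of an alkene into a copper-hydrogen bond that leaves copper on the end carbon.

B: Did the calculation pick that direction of addition?

A: The direction of addition was fixed by the drawing and not found by the calculation, and the direction that puts Cu3 on C4 is not part of this account.

B: Would the hydride take the amine nitrogen or the aromatic oxygen ring first?

A: Whether the hydride would take another group of the molecule first was not examined. Now for the method behind the numbers.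

B: Go ahead.

A: The origin of energies and structures is OrbMol v2 (a neural network potential); the potential was trained to reproduce ωB97M-V/def2-TZVPD, and a small network, taught at that level on copper hydride insertions that leave copper on the inner carbon and on like steps at other metals, but on none that leave copper on the end carbon, corrected both geometries and energies.

B: Which spin state was used?

A: All three points were computed as singlets.

B: What happens to the bonds on copper as the hydrogen travels?

A: Cu3-H3 is 1.60 Å at the start and 1.62 Å at the saddle. Cu3-C4 passes from 2.22 Å at the start to 2.14 Å in the transition state.

B: And on the carbon side, at H3 and along the alkene?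

A: At the saddle point C4-H3 measures 1.68 Å. C4-C1 goes from 1.36 Å at the start to 1.42 Å in the transition state.

B: What are those lengths in the end structure?

A: No bond lengths are quoted for the end, as too few were checked.

B: Then the energies. What does the step cost?

A: Numbers mean gas-phase electronic energy, counted from the starting minimum. The step takes a climb of 10.0 kcal/mol to the saddle point.

B: How many conformers stand behind that figure?

A: The barrier belongs to a single starting conformer.

B: And where does the step finish?

A: The end lies 14.8 kcal/mol below the start. That leaves 24.8 kcal/mol for the reverse step.

B: Do these energies include zero-point motion?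

A: Zero-point energy is missing from the electronic energies, while a hydrogen moves in this step.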